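The forecaster saw the structures, the bonds that change, the level, the medium and what was asked. It saw no number of the calculation.

The step as drawn: `Cc1cc(C2CC2)c[n:2]c1.[CH2:7]1[O:3][O:4]1>>Cc1cc(C2CC2)c[n+:2]([O-:3])c1.[CH2:7]=[O:4]`. The step drawn here, read from left to right, is an oxidation of a pyridine at nitrogen to its N-oxide by a dioxirane. Partner A is `Cc1c[n:2]cc(C2CC2)c1`, which bears N2, and partner B is `[CH2:7]1[O:3][O:4]1`, which bears O3, O4 and C7. N2 is the ring nitrogen, and the methyl group and the cyclopropyl group stand on ring carbons that are not bonded to it. C7, O3 and O4 form a three-membered ring. N2-O3 forms, O3-O4 breaks and O3-C7 breaks. O3 ends up on the nitrogen in `Cc1cc(C2CC2)c[n+]([O-])c1`, while C7 and O4 leave as `C=O`.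

The forecaster pictured the lone pair of N2 attacking O3 along the line of the O3-O4 bond. It reasoned that the weak oxygen-oxygen bond of the three-membered peroxide would make the transfer strongly downhill. From so downhill a transfer one would expect an early transition state. N2-O3 should still be long there. O3-O4 should be stretched only in moderation from its ring value. The forecaster assumed that the methyl and cyclopropyl groups would release electrons weakly and raise the energy of the nitrogen lone pair. It argued, mistakenly, that the peroxide with nothing on C7 would be the most electrophilic of its class; electron-withdrawing groups on that carbon, such as fluorine or trifluoromethyl, make a dioxirane more electrophilic. The forecaster reasoned that the free energy barrier would come mainly from the loss of translational and rotational freedom when two molecules combine.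

Now the calculation. The saddle point has a single imaginary frequency of 427i cm-1. The path has a single stage.

Conventions for the energies: the level is ωB97M-V/def2-TZVP//B3LYP-D3(BJ)/def2-SVP in the gas phase, the energies are given in free energy (low modes after Grimme, 1 M) and a barrier is counted from the separated molecules, unless something else is named. Across the whole step there is a reaction energy that comes to -28.6 kcal/mol in free energy (low modes after Grimme, 1 M) between the separate, relaxed molecules of the two sides at ωB97M-V/def2-TZVP//B3LYP-D3(BJ)/def2-SVP in the gas phase. For the climb, keeping the structures of the saddle point and of the minima on both sides as B3LYP-D3(BJ)/def2-SVP gave them, the barrier in free energy (low modes after Grimme, 1 M) above the separated molecules in the gas phase is 17.9 kcal/mol at B3LYP-D3(BJ)/def2-SVP, 29.2 kcal/mol at M06-2X/6-311+G(d,p), 32.2 kcal/mol at M06-2X/6-31G(d), 27.3 kcal/mol at ωB97X-D/def2-TZVP and 28.6 kcal/mol at ωB97M-V/def2-TZVP. The blind forecast of 17.0 kcal/mol for the barrier in free energy (low modes after Grimme, 1 M) above the separated molecules at ωB97M-V/def2-TZVP//B3LYP-D3(BJ)/def2-SVP in the gas phase proved 11.6 kcal/mol too low.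

A note for the bonds and charges: bond orders are Wiberg bond orders in the IAO basis and charges are IAO charges, at B3LYP-D3(BJ)/def2-SVP. On the frontier orbitals, the gap from the HOMO of partner B to the LUMO of partner A at B3LYP-D3(BJ)/def2-SVP, 6.9 eV, is larger than the gap from the HOMO of partner A to the LUMO of partner B at B3LYP-D3(BJ)/def2-SVP, 5.8 eV. On charge transfer, partner A has given up 0.49 e of charge at the transition state and partner B has taken up 0.49 e of charge at the transition state. At the attacking atom, the structures show N2 with a charge of -0.28 e at the reactant end of the path and N2 with a charge of 0.00 e at the transition state. On the peroxide side there is O4 with a charge of -0.23 e at the reactant end of the path and O4 with a charge of -0.49 e at the transition state.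

Take the new bond: the structures give an N2-O3 distance of 1.27 Å at the product end of the path and an N2-O3 distance of 1.78 Å at the transition state. The forecast of 2.05 Å for N2-O3 proved 0.27 Å too long. Next the peroxide bond: there is an O3-O4 distance of 1.49 Å at the reactant end of the path, then an O3-O4 distance of 1.94 Å at the transition state. The forecast of 1.85 Å for O3-O4 proved 0.09 Å too short, which counts as a hit. The ring bond to carbon has an O3-C7 distance of 1.38 Å at the reactant end of the path, then an O3-C7 distance of 1.45 Å at the transition state.

In bond orders, the saddle point has a bond order of 0.50 for N2-O3, a bond order of 0.45 for O3-O4 and a bond order of 0.84 for O3-C7. How far has each bond come? N2-O3 stands at 39% of its change in bond order, and O3-O4 stands at 55% of its change in bond order. Then the ring bond to carbon: O3-C7 stands at 12% of its change in bond order. The three forming and breaking bonds have made 35% of their change in bond order on average. The blind forecast that the transition state would be early holds: the transition state is early.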